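In `N#C[C:1]#[C:8][CH2:7][OH:6]>>N#C[C:1](=[C:8]=[CH2:7])[OH:6]`, O6-C1 forms. In the same step, O6-C7 breaks. What changes in this step is this: a carbon-oxygen bond forms, a carbon-oxygen bond breaks, a carbon-carbon single bond becomes a double bond and a carbon-carbon triple bond becomes a double bond; the class of this step holds steps that start from one molecule, taken from two public data sets and computed anew, that share one pattern of such changes with it. Of a structure only the changing bonds, and which of them have an atom in common, decide on membership; 8 non-hydrogen atoms is the largest member's size.

The starting molecule, `N#C[C:1]#[C:8][CH2:7][OH:6]`, is an unbranched chain of four carbons with a nitrogen at one end and a hydroxyl group at the other. Read from the nitrogen end, the cyano group sits on C1, C1 carries the triple bond to C8, and C8 is singly bonded to C7, a methylene carbon that holds O6. The scheme shows one molecule, with no acid, base or metal drawn beside it. C1 and C7 are both joined to C8 and are not joined to each other, so O6 has to pass from one end of a three-carbon stretch to the other. At the saddle point the reacting atoms O6, C7, C8 and C1 form a ring of four atoms. Along the carbons, the triple bond C8-C1 becomes a double bond and C7-C8 rises to a double bond. The product, `[CH2:7]=[C:8]=[C:1]([OH:6])C#N`, is an allene: C8 now bears two double bonds and no other group, C7 is a methylene end, and C1 bears the hydroxyl oxygen O6 beside the cyano group.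

On geometries from B3LYP-D3(BJ)/def2-SVP throughout: electronic energies in the gas phase, with barriers from the minimum at the reactant end of the path. 74.4 kcal/mol at M06-2X/def2-TZVP, 68.4 kcal/mol at ωB97M-V/def2-TZVP: this step's barrier moves by -6.0 kcal/mol between the two. That move has a median of -5.3 kcal/mol in its class (34 steps computed alike) and runs from -6.0 kcal/mol to -4.7 kcal/mol in eight of ten: this step lies at the lower edge of that span. For a next step of this class computed alike, add the class's median to its barrier at M06-2X/def2-TZVP and allow 0.7 kcal/mol either way for the barrier at ωB97M-V/def2-TZVP: the sum lay that near in eight of ten or more of the steps counted. With nothing added this step's barriers at M06-2X/def2-TZVP and at ωB97M-V/def2-TZVP lie 6.0 kcal/mol apart; once the median is added the distance is 0.7 kcal/mol (the sum: 69.1 kcal/mol): within the allowance. This step belongs to the 34 steps counted.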